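The bonds in this step change inside a ring of four atoms at the saddle point, and the reaction as drawn is `C[C:8](C)([CH3:6])[C@@:4](C)(N)[CH:7]=O>>C[C:8](C)=[C:4](C)N.O=[CH:7][CH3:6]`. The ring is made of C4, C7, C6 and C8. C4 carries a methyl group, an amino group, the aldehyde carbon C7 and the quaternary carbon C8, and C8 carries two methyl groups besides the methyl carbon C6. Reading across the arrow, C6-C7 forms, C4-C7 breaks and C8-C6 breaks. C4-C8 rises to a double bond. C6 has left C8 for C7, and the molecule comes apart into an enamine and acetaldehyde. Nothing else in the drawing changes: the amino group and the remaining methyl groups stay where they are.

The saddle point and the minima on both sides were optimised at B3LYP-D3(BJ)/def2-SVP in the gas phase. Every other level here is a single point on those structures. Three things stay open. How high is the saddle point above the aldehyde? How much does that height change from one level to another? What does the dispersion term do to it?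

Energies are given in electronic energy at B3LYP-D3(BJ)/def2-SVP in the gas phase, unless something else is named, and a barrier is counted from the minimum at the reactant end of the path. The aldehyde faces a 76.2 kcal/mol barrier in electronic energy above the minimum at the reactant end of the path at B3LYP-D3(BJ)/def2-SVP in the gas phase. The first single point keeps the basis set and leaves out the dispersion term. Here the step shows a 76.0 kcal/mol barrier in electronic energy above the minimum at the reactant end of the path at B3LYP/def2-SVP//B3LYP-D3(BJ)/def2-SVP in the gas phase. The two remaining single points each bring a new functional and a new basis set, the same basis set in both. The first of these gives an 80.2 kcal/mol barrier in electronic energy above the minimum at the reactant end of the path at M06-2X/def2-TZVP//B3LYP-D3(BJ)/def2-SVP in the gas phase. The second gives an 80.2 kcal/mol barrier in electronic energy above the minimum at the reactant end of the path at ωB97M-V/def2-TZVP//B3LYP-D3(BJ)/def2-SVP in the gas phase.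

Now the other end of the path, in the same order. Where the geometry was optimised, the step ends with a reaction energy in electronic energy between the minima at the two ends of the path at B3LYP-D3(BJ)/def2-SVP in the gas phase that comes to 9.4 kcal/mol. The single point that leaves out the dispersion term has a reaction energy in electronic energy between the minima at the two ends of the path at B3LYP/def2-SVP//B3LYP-D3(BJ)/def2-SVP in the gas phase that comes to 6.6 kcal/mol. The next single point has a reaction energy in electronic energy between the minima at the two ends of the path at M06-2X/def2-TZVP//B3LYP-D3(BJ)/def2-SVP in the gas phase that comes to 12.5 kcal/mol. The last one has a reaction energy in electronic energy between the minima at the two ends of the path at ωB97M-V/def2-TZVP//B3LYP-D3(BJ)/def2-SVP in the gas phase that comes to 13.7 kcal/mol.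

Last come the shifts against the geometry's own level, and the dispersion term opens them. At B3LYP-D3(BJ)/def2-SVP, in electronic energy, the D3(BJ) dispersion term moves the barrier, counted from the minimum at the reactant end of the path, by 0.2 kcal/mol, which counts as about the same. The two other single points each have a shift of their own. In electronic energy in the gas phase, the change from B3LYP-D3(BJ)/def2-SVP to M06-2X/def2-TZVP//B3LYP-D3(BJ)/def2-SVP raises the barrier, counted from the minimum at the reactant end of the path, by 4.0 kcal/mol. For the last one, in electronic energy in the gas phase, the change from B3LYP-D3(BJ)/def2-SVP to ωB97M-V/def2-TZVP//B3LYP-D3(BJ)/def2-SVP raises the barrier, counted from the minimum at the reactant end of the path, by 3.9 kcal/mol.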